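Two new bonds have to be made in `CS(=O)(=O)[N:4]=[N+:7]=[N-:3].CC[C:2](C=O)=[CH2:6]>>CC[C@@:2]1(C=O)[N:4](S(C)(=O)=O)[N:7]=[N:3][CH2:6]1`: N4-C2 and N3-C6. N4 is the azide nitrogen that carries the sulfonyl group, N3 is the terminal nitrogen of the azide, C2 is the alkene carbon that carries the ethyl and aldehyde groups, and C6 is the methylene end. No bond is drawn as broken outright. C2-C6 drops to a single bond, and N4-N7 drops to a single bond. The product holds a ring of five atoms, running through C2, N4, N7, N3 and C6, with the sulfonyl group on N4 and the ethyl and aldehyde groups on C2.

As drawn, from left to right, this step is a 1,3-dipolar cycloaddition of an azide to an alkene.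

This discussion concerns one saddle point. It was located, along with the minima on both sides, at B3LYP-D3(BJ)/def2-SVP in the gas phase. At that saddle point the reacting atoms form a ring of five atoms, and the arrangement at C2 is s-cis, with the oxygen of the carbonyl group on the same side of its bond to C2 as the double bond C2-C6. Every other level discussed here is a single point on those geometries. How high is the barrier at the level of the geometry? What do the other two levels give for this saddle point, and for the energy of the whole step? How far does each stand from the geometry's own level?

Energies are given in electronic energy at B3LYP-D3(BJ)/def2-SVP in the gas phase and a barrier is counted from the separated molecules, unless something else is named. The calculation gives a barrier of 11.3 kcal/mol above the separated molecules, in electronic energy at B3LYP-D3(BJ)/def2-SVP in the gas phase. For the same saddle point, a single point yields a barrier of 20.9 kcal/mol above the separated molecules, in electronic energy at B3LYP/def2-SVP//B3LYP-D3(BJ)/def2-SVP in the gas phase. The remaining single point puts the step at a barrier of 16.3 kcal/mol above the separated molecules, in electronic energy at ωB97X-D/def2-SVP//B3LYP-D3(BJ)/def2-SVP in the gas phase.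

Now the energy of the whole step, from the two separate molecules to the ring. The step carries a reaction energy of -25.6 kcal/mol between the separate, relaxed molecules of the two sides, in electronic energy at B3LYP-D3(BJ)/def2-SVP in the gas phase. A single point on the same minima yields a reaction energy of -14.8 kcal/mol between the separate, relaxed molecules of the two sides, in electronic energy at B3LYP/def2-SVP//B3LYP-D3(BJ)/def2-SVP in the gas phase. The remaining single point comes to a reaction energy of -32.1 kcal/mol between the separate, relaxed molecules of the two sides, in electronic energy at ωB97X-D/def2-SVP//B3LYP-D3(BJ)/def2-SVP in the gas phase.

Next comes the distance of each single point from the geometry's own level, in the same order. From B3LYP-D3(BJ)/def2-SVP to B3LYP/def2-SVP//B3LYP-D3(BJ)/def2-SVP the barrier, counted from the separated molecules, rises by 9.6 kcal/mol; both barriers are in electronic energy in the gas phase. Likewise, from B3LYP-D3(BJ)/def2-SVP to ωB97X-D/def2-SVP//B3LYP-D3(BJ)/def2-SVP the barrier, counted from the separated molecules, rises by 5.0 kcal/mol; both barriers are in electronic energy in the gas phase. Outside that comparison, ωB97M-V/def2-TZVP, which benchmarks usually find more accurate, gives this step a barrier of 19.4 kcal/mol and a reaction energy of -26.3 kcal/mol on the same geometries.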